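Look first at what sits on the reacting atoms. In the furan `Cl[c:1]1o[cH:8][cH:6][cH:5]1` the ring carbon C1 carries the chlorine and is bonded to the ring oxygen, and C8 on the other side of that oxygen carries only a hydrogen. In `NC(=O)[CH:3]=[CH2:9]` the amide group stands on C3, and C9 is a plain methylene end. What has to happen? C1-C9 forms and C8-C3 forms. The outcome is the oxygen-bridged bicycle `NC(=O)[C@H]1C[C@]2(Cl)C=C[C@H]1O2`, with the chlorine at a bridgehead. The shape of the saddle point is exo, with the amide carbonyl group s-cis to the reacting C3-C9 double bond, and the reacting atoms form a ring of six.

How high would you put the climb from the drawing alone? The forecaster reasoned that a furan gives up its special ring stabilisation on cycloaddition, so the barrier should exceed that of an open-chain diene. It thought that the chlorine would do nothing to help, and that the amide group would ease the attack on the alkene. For the reaction energy the forecaster argued that trading two pi bonds for two sigma bonds should release energy, but that the lost stabilisation of the furan and the new bicyclic frame would take some of it back.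

Now the convention: the level is ωB97M-V/def2-TZVP//B3LYP-D3(BJ)/def2-SVP in the gas phase and the energies are given in electronic energy, unless something else is named; a barrier is counted from the separated molecules. For this saddle point the calculation gives a barrier of 19.3 kcal/mol in electronic energy above the separated molecules at ωB97M-V/def2-TZVP//B3LYP-D3(BJ)/def2-SVP in the gas phase. On the height, the blind forecast of 18.0 kcal/mol for the barrier in electronic energy above the separated molecules at ωB97M-V/def2-TZVP//B3LYP-D3(BJ)/def2-SVP in the gas phase lies 1.3 kcal/mol under the calculated value and counts as a hit. The blind forecast of -14.0 kcal/mol for the reaction energy in electronic energy between the separate, relaxed molecules of the two sides at ωB97M-V/def2-TZVP//B3LYP-D3(BJ)/def2-SVP in the gas phase lies 5.8 kcal/mol over the calculated value.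

Is that one barrier the only way to quote it? Change the kind of energy step by step. With the vibrational ground level included you get a barrier of 20.6 kcal/mol in electronic energy with zero-point energy above the separated molecules at ωB97M-V/def2-TZVP//B3LYP-D3(BJ)/def2-SVP in the gas phase. The enthalpy of activation is the enthalpy of the saddle point minus that of the starting molecules, thermal terms included. Here it comes out as a barrier of 19.9 kcal/mol in enthalpy above the separated molecules at ωB97M-V/def2-TZVP//B3LYP-D3(BJ)/def2-SVP in the gas phase. The next kind is a barrier of 33.9 kcal/mol in free energy (harmonic, 1 atm) above the separated molecules at ωB97M-V/def2-TZVP//B3LYP-D3(BJ)/def2-SVP in the gas phase. With the other treatment of the low modes you find a barrier of 34.4 kcal/mol in free energy (low modes after Grimme, 1 atm) above the separated molecules at ωB97M-V/def2-TZVP//B3LYP-D3(BJ)/def2-SVP in the gas phase. Changing the standard state as well leaves a barrier of 32.5 kcal/mol in free energy (low modes after Grimme, 1 M) above the separated molecules at ωB97M-V/def2-TZVP//B3LYP-D3(BJ)/def2-SVP in the gas phase.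

What do other levels say? Keeping the structures of the saddle point and of the minima on both sides as B3LYP-D3(BJ)/def2-SVP gave them, the barrier in electronic energy above the separated molecules in the gas phase is 16.0 kcal/mol at B3LYP-D3(BJ)/def2-SVP, 23.6 kcal/mol at B3LYP/6-31G(d), 19.8 kcal/mol at B3LYP-D3(BJ)/def2-TZVP, 15.8 kcal/mol at M06-2X/6-31G(d) and 19.3 kcal/mol at ωB97M-V/def2-TZVP. Against the geometry's own level, set against B3LYP-D3(BJ)/def2-SVP, B3LYP/6-31G(d)//B3LYP-D3(BJ)/def2-SVP raises the barrier, counted from the separated molecules, by 7.6 kcal/mol, both in electronic energy in the gas phase. And a solvent model? Going from the gas phase to the SMD (solvation model based on density) continuum model of acetonitrile at B3LYP-D3(BJ)/def2-SVP, in electronic energy, moves the barrier, counted from the separated molecules, by 0.7 kcal/mol, which counts as about the same.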